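Question: how high is the barrier for the addition of `CCC(=[N+]=[N-])C(=O)OC` to `N#CC#CC#N`, and on what does the quoted number depend?

In the labelled reaction `CC[C:7](C(=O)OC)=[N+:5]=[N-:3].N#C[C:4]#[C:6]C#N>>CC[C@@:7]1(C(=O)OC)[N:5]=[N:3][C:6](C#N)=[C:4]1C#N`, C7 bears an ethyl group and a methyl ester group, and is joined through N5 to the terminal N3. C4 and C6 are the two carbons of the triple bond, each bearing a cyano group. The bonds C7-C4 and N3-C6 form, so a five-membered ring closes in `CC[C@@:7]1(C(=O)OC)[N:5]=[N:3][C:6](C#N)=[C:4]1C#N`, and C7 ends with four carbon or nitrogen neighbours.

The forecaster reasoned that the two cyano groups make the alkyne a strong acceptor, while it thought the diazo carbon to be the nucleophilic end of the dipole. The ester was expected to slow the dipole, and the ethyl group was expected to compensate in part. The forecaster argued that bending both partners should cost little energy, so the climb should be an easy one. For the reaction energy, the forecaster reasoned that two pi bonds are traded for two sigma bonds in a ring that should be at ease, so a strong release of energy was expected.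

A convention comes before any value: unless something else is named, an energy here is an electronic energy at ωB97M-V/def2-TZVP on geometries from B3LYP-D3(BJ)/def2-SVP in the gas phase, and a barrier is counted from the separated molecules. For this saddle point, a ring of five reacting atoms with the ester carbonyl group s-trans to the reacting C7-N5 double bond, the calculation finds a 9.9 kcal/mol barrier in electronic energy above the separated molecules at ωB97M-V/def2-TZVP//B3LYP-D3(BJ)/def2-SVP in the gas phase. The blind forecast of 11.0 kcal/mol for the barrier in electronic energy above the separated molecules at ωB97M-V/def2-TZVP//B3LYP-D3(BJ)/def2-SVP in the gas phase came out 1.1 kcal/mol too high, which counts as a hit. The product side lies at a reaction energy of -49.0 kcal/mol in electronic energy between the separate, relaxed molecules of the two sides at ωB97M-V/def2-TZVP//B3LYP-D3(BJ)/def2-SVP in the gas phase. On this second quantity, the blind forecast of -42.0 kcal/mol for the reaction energy in electronic energy between the separate, relaxed molecules of the two sides at ωB97M-V/def2-TZVP//B3LYP-D3(BJ)/def2-SVP in the gas phase came out 7.0 kcal/mol too high.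

Next, the starting point of the count. The same saddle point stands as a 15.0 kcal/mol barrier in electronic energy above the complex of the two partners at ωB97M-V/def2-TZVP//B3LYP-D3(BJ)/def2-SVP in the gas phase. At the level of the geometries, counted from the complex of the two partners the barrier in electronic energy at B3LYP-D3(BJ)/def2-SVP in the gas phase is 7.3 kcal/mol higher than counted from the separated molecules. Keep basis-set superposition in mind: with a double-zeta basis, partners that sit close use each other's basis functions, so the complex and the saddle point both come out a few kcal/mol too low relative to the separated molecules.

Then the level of theory: keeping the structures of the saddle point and of the minima on both sides as B3LYP-D3(BJ)/def2-SVP gave them, the barrier in electronic energy above the separated molecules in the gas phase is 7.9 kcal/mol at B3LYP-D3(BJ)/def2-SVP, 9.9 kcal/mol at M06-2X/6-311+G(d,p), 6.5 kcal/mol at PBE0-D3(BJ)/def2-SVP, 8.5 kcal/mol at PBE0-D3(BJ)/def2-TZVP and 9.9 kcal/mol at ωB97M-V/def2-TZVP. Against the geometry's own level, in electronic energy in the gas phase, the change from B3LYP-D3(BJ)/def2-SVP to M06-2X/6-311+G(d,p)//B3LYP-D3(BJ)/def2-SVP raises the barrier, counted from the separated molecules, by 2.0 kcal/mol. With another functional, in electronic energy in the gas phase, the change from B3LYP-D3(BJ)/def2-SVP to PBE0-D3(BJ)/def2-SVP//B3LYP-D3(BJ)/def2-SVP lowers the barrier, counted from the separated molecules, by 1.4 kcal/mol, and in electronic energy in the gas phase, the change from B3LYP-D3(BJ)/def2-SVP to PBE0-D3(BJ)/def2-TZVP//B3LYP-D3(BJ)/def2-SVP moves the barrier, counted from the separated molecules, by 0.5 kcal/mol, which counts as about the same.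

The medium comes at the end. For acetonitrile, going from the gas phase to a conductor-like polarizable continuum model of acetonitrile at B3LYP-D3(BJ)/def2-SVP, in electronic energy, lowers the barrier, counted from the separated molecules, by 2.1 kcal/mol, and going from the gas phase to the SMD (solvation model based on density) continuum model of acetonitrile at B3LYP-D3(BJ)/def2-SVP, in electronic energy, lowers the barrier, counted from the separated molecules, by 2.4 kcal/mol. For toluene, going from the gas phase to a conductor-like polarizable continuum model of toluene at B3LYP-D3(BJ)/def2-SVP, in electronic energy, lowers the barrier, counted from the separated molecules, by 1.1 kcal/mol, and going from the gas phase to the SMD (solvation model based on density) continuum model of toluene at B3LYP-D3(BJ)/def2-SVP, in electronic energy, moves the barrier, counted from the separated molecules, by 0.4 kcal/mol, which counts as about the same.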